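Question: in the step `N/[CH:1]=[N:7]/[CH:8](N)[CH:6]=O>>N[CH:1](/[N:7]=[CH:8]\N)[CH:6]=O`, which bonds change between which atoms, and where does the barrier of this step stand among the steps of its class? An amino group and one hydrogen sit on C1, and C1 carries a double bond to N7. N7 bears no hydrogen and is joined to C8 by a single bond. C8 is a saturated carbon: it bears one hydrogen, a second amino group and a formyl group, whose carbon is C6. C6 bears one hydrogen and a double bond to oxygen, and its only bond to the chain runs to C8. The reactant is therefore an open chain with an amino group on each end of the unit C1, N7, C8. The formyl group is the one substituent that tells those two ends apart. The molecule holds no ring and no formal charge. The steps of its class are taken from two public data sets and computed anew: those in which the same pattern of bonds between the same elements forms, breaks and changes in order. In this step the formyl group passes from C8 to C1, across N7. The C8-C6 bond breaks and a new C6-C1 bond forms. C8-N7 rises to a double bond and C1-N7 drops to a single bond. One bond therefore forms, one breaks, and two change in order. At the transition state the reacting atoms C1, N7, C8 and C6 form a ring of four atoms. In the product C1 is the saturated carbon, now bearing the formyl group, while C8 keeps its hydrogen and its amino group as the carbon of the double bond to N7. The geometries come from B3LYP-D3(BJ)/def2-SVP; the barriers, electronic energies in the gas phase, count from the minimum at the reactant end of the path. At B3LYP/def2-SVP this step's barrier is 73.5 kcal/mol, at B3LYP-D3(BJ)/def2-SVP 72.6 kcal/mol: a move by -0.9 kcal/mol. Eight of ten of the 135 steps of its class computed alike show a move between -1.4 kcal/mol and +0.3 kcal/mol, with a median of -0.6 kcal/mol: this step lies inside that span. The barrier at B3LYP/def2-SVP with the class's median added came within 0.9 kcal/mol of the barrier at B3LYP-D3(BJ)/def2-SVP in eight of ten or more of these steps: allow for as much on a next step of the class. For this step the sum is 72.9 kcal/mol and the barrier at B3LYP-D3(BJ)/def2-SVP 72.6 kcal/mol: 0.3 kcal/mol apart, within the allowance; with nothing added the two barriers lie 0.9 kcal/mol apart; this step is one of the 135 steps counted.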